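In `C#C[C:5](C)=[O:7].C=[CH:9][CH:6](C)[NH2:1]>>[H]/[N:1]=[CH:6]/C.C#C[C:5](C)([OH:7])[CH:9]=C`, the carbonyl carbon C5 of `C#C[C:5](C)=[O:7]` carries a methyl group and an ethynyl group beside its double bond to O7. In `C=[CH:9][CH:6](C)[NH2:1]`, C6 carries a methyl group, the amino group on N1 and a vinyl group attached through C9. Reading one side against the other, C9 passes from C6 to C5: the C6-C9 bond breaks and the C9-C5 bond forms. H1 passes from N1 to O7: the N1-H1 bond breaks and the H1-O7 bond forms. C6-N1 rises to a double bond, and C5-O7 drops to a single bond. At the saddle point the reacting atoms N1, H1, O7, C5, C9 and C6 form a ring of six atoms.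

This saddle point and the minima on both sides were optimised at B3LYP-D3(BJ)/def2-SVP in gas phase; every other level is a single point on those structures. How high is the barrier at each level, what reaction energy does each level give, and how many kcal/mol separate each barrier from the one at the level of the optimisation?

What follows is electronic energy at B3LYP-D3(BJ)/def2-SVP in the gas phase wherever nothing else is named, with each barrier counted from the separated molecules. The optimised saddle point has a barrier in electronic energy above the separated molecules at B3LYP-D3(BJ)/def2-SVP in the gas phase that comes to 52.8 kcal/mol. A single point then gives a barrier in electronic energy above the separated molecules at B3LYP/def2-SVP//B3LYP-D3(BJ)/def2-SVP in the gas phase that comes to 61.7 kcal/mol. Next stands a barrier in electronic energy above the separated molecules at M06-2X/def2-TZVP//B3LYP-D3(BJ)/def2-SVP in the gas phase that comes to 60.3 kcal/mol, and the remaining single point gives a barrier in electronic energy above the separated molecules at ωB97M-V/def2-TZVP//B3LYP-D3(BJ)/def2-SVP in the gas phase that comes to 61.8 kcal/mol.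

Now the two sides of the step. The optimised minima give a 10.2 kcal/mol reaction energy in electronic energy between the separate, relaxed molecules of the two sides at B3LYP-D3(BJ)/def2-SVP in the gas phase. The first single point gives a 10.7 kcal/mol reaction energy in electronic energy between the separate, relaxed molecules of the two sides at B3LYP/def2-SVP//B3LYP-D3(BJ)/def2-SVP in the gas phase. Next stands a 6.9 kcal/mol reaction energy in electronic energy between the separate, relaxed molecules of the two sides at M06-2X/def2-TZVP//B3LYP-D3(BJ)/def2-SVP in the gas phase, and the remaining single point gives a 7.5 kcal/mol reaction energy in electronic energy between the separate, relaxed molecules of the two sides at ωB97M-V/def2-TZVP//B3LYP-D3(BJ)/def2-SVP in the gas phase.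

What separates the barriers, level by level? At B3LYP-D3(BJ)/def2-SVP, in electronic energy, the D3(BJ) dispersion term lowers the barrier, counted from the separated molecules, by 8.9 kcal/mol. For the next level, going from B3LYP-D3(BJ)/def2-SVP to M06-2X/def2-TZVP//B3LYP-D3(BJ)/def2-SVP, in electronic energy in the gas phase, raises the barrier, counted from the separated molecules, by 7.5 kcal/mol. For the remaining level, going from B3LYP-D3(BJ)/def2-SVP to ωB97M-V/def2-TZVP//B3LYP-D3(BJ)/def2-SVP, in electronic energy in the gas phase, raises the barrier, counted from the separated molecules, by 9.1 kcal/mol.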